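`F/[CH:9]=[CH:6]/[CH:2]=[CH2:5].O=C1C=C(Br)C(=O)[CH:8]=[CH:7]1`

We start with the ring in which the bonds change: at the transition state six reacting atoms stand in a ring, endo in both members, with C5, C2, C6 and C9 from the diene and C7 and C8 from the quinone. The diene carries the variable group, and the quinone `O=C1[CH:7]=[CH:8]C(=O)C(Br)=C1` is the same molecule in both reactions. C7 and C8 are the two carbons of its double bond that carries no bromine. For the fluoro member we write `F/[CH:9]=[CH:6]/[CH:2]=[CH2:5].O=C1C=C(Br)C(=O)[CH:8]=[CH:7]1>>O=C1C=C(Br)C(=O)[C@@H:8]2[CH2:5][CH:2]=[CH:6][C@H:9](F)[C@H:7]12`, and for the trifluoromethyl member `FC(F)(F)/[CH:9]=[CH:6]/[CH:2]=[CH2:5].O=C1C=C(Br)C(=O)[CH:8]=[CH:7]1>>O=C1C=C(Br)C(=O)[C@@H:8]2[CH2:5][CH:2]=[CH:6][C@H:9](C(F)(F)F)[C@H:7]12`.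

Let us mark the changes on the board. C5-C8 and C9-C7 form as new bonds, C2-C6 rises to a double bond, and C5-C2, C6-C9 and C8-C7 drop to single bonds. The one thing we vary is the group on C9: fluoro in one member, trifluoromethyl in the other. That group sits directly on an atom that gains a bond, at one end of the diene.

So we have some questions to put. How high is the barrier in each member? How far has each new bond come at the transition state, and what charge sits on the atoms that are joining?

For the board we adopt one convention: energies are given in electronic energy at ωB97M-V/def2-TZVP//B3LYP-D3(BJ)/def2-SVP in the gas phase, unless something else is named, and a barrier is counted from the separated molecules. In the calculation, going from the fluoro member to the trifluoromethyl member raises the barrier in electronic energy above the separated molecules at ωB97M-V/def2-TZVP//B3LYP-D3(BJ)/def2-SVP in the gas phase by 2.1 kcal/mol, from 13.3 kcal/mol to 15.4 kcal/mol.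

Now we turn to the two transition states, and here we fix a second convention: by bond order is meant the Wiberg bond order in the IAO basis, by charge the IAO charge, at B3LYP-D3(BJ)/def2-SVP. As for their place on the path, the transition state is early in both members. The group sits on C9. The bond we ask about is C9-C7, and then C5-C8. Setting the members side by side, the two members are about the same in the share of its change in bond order that C5-C8 has made, the share of its change in bond order that C9-C7 has made, the charge on C5 and the charge on C8, all at the transition state. Comparing the two new bonds within a single member, C5-C8 and C9-C7 are about equally far along at the transition state of the trifluoromethyl member.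

Let us stay with the atom that carries the group. The calculation finds that the charge on C9 at the transition state of the fluoro member, 0.20 e, is more positive than that at the transition state of the trifluoromethyl member, -0.16 e. Across the new bond, the charge on C7 at the transition state of the fluoro member, -0.20 e, is more negative than that at the transition state of the trifluoromethyl member, -0.17 e.

Where does the step end, once the ring is closed and both new bonds stand? Computed for the two products, the reaction energy in electronic energy between the separate, relaxed molecules of the two sides at ωB97M-V/def2-TZVP//B3LYP-D3(BJ)/def2-SVP in the gas phase for the trifluoromethyl member, -42.4 kcal/mol, is higher than that for the fluoro member, -45.7 kcal/mol.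

We close with a second pair of barriers for the board: the barrier in electronic energy above the separated molecules at B3LYP-D3(BJ)/def2-SVP in the gas phase for the trifluoromethyl member, 7.7 kcal/mol, is higher than that for the fluoro member, 6.4 kcal/mol.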